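`C[Si](C)(C)[CH:8]=[N+:2]=[N-:7].N#CC[C:6]#[CH:9]`

Look at the reacting atoms and what they carry. C8 bears one hydrogen and a trimethylsilyl group, and it is the carbon end of the diazo unit: C8 is bonded to N2, and N2 to N7. In the alkyne, a triple bond joins C6 and C9. C9 is the terminal carbon with its hydrogen, and C6 carries a methylene group that bears the cyano group. Written out, the step is `C[Si](C)(C)[CH:8]=[N+:2]=[N-:7].N#CC[C:6]#[CH:9]>>C[Si](C)(C)[C@@H:8]1[N:2]=[N:7][CH:9]=[C:6]1CC#N`.

As drawn, from left to right, this step is a 1,3-dipolar cycloaddition of a diazo compound to an alkyne.

What has to change? Read the product: C8 is now bonded to C6 and N7 to C9, so a ring of five atoms closes, made of C8, N2, N7, C9 and C6. Two bonds form, C8-C6 and N7-C9. C8-N2 drops to a single bond, and C6-C9 drops to a double bond.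

At the saddle point the reacting atoms form a ring of five atoms. That saddle point and the minima on both sides were optimised at B3LYP-D3(BJ)/def2-SVP, and every other level you will meet here is a single point on those geometries. So what is open? How high is the barrier at each level? How far does each single point stand from the geometry's own level?

Unless the sentence names something else, read every energy as electronic energy at B3LYP-D3(BJ)/def2-SVP in the gas phase and every barrier as measured from the separated molecules.

Start with the level of the geometry, where the calculation finds a 10.9 kcal/mol barrier in electronic energy above the separated molecules at B3LYP-D3(BJ)/def2-SVP in the gas phase. Now take the single points, one functional after another. The first of them yields a 19.5 kcal/mol barrier in electronic energy above the separated molecules at B3LYP/6-31G(d)//B3LYP-D3(BJ)/def2-SVP in the gas phase. Next comes a 13.4 kcal/mol barrier in electronic energy above the separated molecules at M06-2X/6-31G(d)//B3LYP-D3(BJ)/def2-SVP in the gas phase. Keep that functional, change the basis set, and you have a 17.2 kcal/mol barrier in electronic energy above the separated molecules at M06-2X/def2-TZVP//B3LYP-D3(BJ)/def2-SVP in the gas phase. The last single point brings a 15.4 kcal/mol barrier in electronic energy above the separated molecules at ωB97X-D/6-311+G(d,p)//B3LYP-D3(BJ)/def2-SVP in the gas phase.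

Now the reaction energies, in the same order. The geometry's own level has a reaction energy that comes to -58.4 kcal/mol in electronic energy between the separate, relaxed molecules of the two sides at B3LYP-D3(BJ)/def2-SVP in the gas phase. The single points then give a reaction energy that comes to -51.8 kcal/mol in electronic energy between the separate, relaxed molecules of the two sides at B3LYP/6-31G(d)//B3LYP-D3(BJ)/def2-SVP in the gas phase. After that you read a reaction energy that comes to -62.6 kcal/mol in electronic energy between the separate, relaxed molecules of the two sides at M06-2X/6-31G(d)//B3LYP-D3(BJ)/def2-SVP in the gas phase. The next entry is a reaction energy that comes to -54.4 kcal/mol in electronic energy between the separate, relaxed molecules of the two sides at M06-2X/def2-TZVP//B3LYP-D3(BJ)/def2-SVP in the gas phase. The series closes with a reaction energy that comes to -60.4 kcal/mol in electronic energy between the separate, relaxed molecules of the two sides at ωB97X-D/6-311+G(d,p)//B3LYP-D3(BJ)/def2-SVP in the gas phase.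

How far apart are the barriers, then? Set each one against the geometry's own level. For the first single point, from B3LYP-D3(BJ)/def2-SVP to B3LYP/6-31G(d)//B3LYP-D3(BJ)/def2-SVP the barrier, counted from the separated molecules, rises by 8.6 kcal/mol; both barriers are in electronic energy in the gas phase. For the second, from B3LYP-D3(BJ)/def2-SVP to M06-2X/6-31G(d)//B3LYP-D3(BJ)/def2-SVP the barrier, counted from the separated molecules, rises by 2.5 kcal/mol; both barriers are in electronic energy in the gas phase. Take the third, and from B3LYP-D3(BJ)/def2-SVP to M06-2X/def2-TZVP//B3LYP-D3(BJ)/def2-SVP the barrier, counted from the separated molecules, rises by 6.3 kcal/mol; both barriers are in electronic energy in the gas phase. And for the fourth, from B3LYP-D3(BJ)/def2-SVP to ωB97X-D/6-311+G(d,p)//B3LYP-D3(BJ)/def2-SVP the barrier, counted from the separated molecules, rises by 4.5 kcal/mol; both barriers are in electronic energy in the gas phase.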